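In the reaction `COC(=O)[CH:7]=[N+:1]=[N-:6].COC(=O)C[C:2]#[C:4]C>>COC(=O)C[C:2]1=[C:4](C)[C@@H:7](C(=O)OC)[N:1]=[N:6]1`, the diazo carbon C7 carries a hydrogen and an ester group and is joined to N1, which is joined to the terminal N6. The alkyne carbon C2 bears a methylene group with an ester group on it, and the alkyne carbon C4 bears a methyl group. The step drawn here, read from left to right, is a 1,3-dipolar cycloaddition of a diazo compound to an alkyne. C7-C4 and N6-C2 are the two bonds that form, and C7-N1 drops to a single bond. The product holds a ring of five atoms: C7, N1, N6, C2 and C4.

The forecaster reasoned that the ester group on C7 would slow addition to an unactivated alkyne. It reasoned that the two carbon substituents on the alkyne would add a cost at both forming bonds. The forecaster judged that a poor electronic match would set the height of the barrier. The forecaster expected the step to release energy, with two new single bonds replacing one pi bond of the alkyne and the cumulated double bond of the diazo group. It reasoned that the weak nitrogen-nitrogen double bond and the saturated ring carbon bearing the ester would temper that gain.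

The setting, unless another is named: electronic energy, ωB97M-V/def2-TZVP//B3LYP-D3(BJ)/def2-SVP, the gas phase, with a barrier measured from the separated molecules. For this step the calculation finds a 21.0 kcal/mol barrier above the separated molecules, in electronic energy at ωB97M-V/def2-TZVP//B3LYP-D3(BJ)/def2-SVP in the gas phase. The blind forecast of 22.0 kcal/mol for the barrier in electronic energy above the separated molecules at ωB97M-V/def2-TZVP//B3LYP-D3(BJ)/def2-SVP in the gas phase proved 1.0 kcal/mol too high, which counts as a hit.

Zero-point energy is the vibrational energy that a molecule keeps even in its lowest vibrational state. Including this term yields a 22.2 kcal/mol barrier above the separated molecules, in electronic energy with zero-point energy at ωB97M-V/def2-TZVP//B3LYP-D3(BJ)/def2-SVP in the gas phase. The next kind of energy brings a 21.6 kcal/mol barrier above the separated molecules, in enthalpy at ωB97M-V/def2-TZVP//B3LYP-D3(BJ)/def2-SVP in the gas phase. The step then stands at a 35.4 kcal/mol barrier above the separated molecules, in free energy (harmonic, 1 atm) at ωB97M-V/def2-TZVP//B3LYP-D3(BJ)/def2-SVP in the gas phase. A different handling of the soft vibrations leads to a 36.3 kcal/mol barrier above the separated molecules, in free energy (low modes after Grimme, 1 atm) at ωB97M-V/def2-TZVP//B3LYP-D3(BJ)/def2-SVP in the gas phase. A change of standard state gives a 33.5 kcal/mol barrier above the separated molecules, in free energy (harmonic, 1 M) at ωB97M-V/def2-TZVP//B3LYP-D3(BJ)/def2-SVP in the gas phase. Its counterpart for the soft vibrations is a 34.5 kcal/mol barrier above the separated molecules, in free energy (low modes after Grimme, 1 M) at ωB97M-V/def2-TZVP//B3LYP-D3(BJ)/def2-SVP in the gas phase.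

So far the count has started from the separated molecules. The minimum at the reactant end of the path is a second starting point. Counted from there, the saddle point lies at a 29.0 kcal/mol barrier above the complex of the two partners, in electronic energy at ωB97M-V/def2-TZVP//B3LYP-D3(BJ)/def2-SVP in the gas phase. The same starting point carries a 28.0 kcal/mol barrier above the complex of the two partners, in enthalpy at ωB97M-V/def2-TZVP//B3LYP-D3(BJ)/def2-SVP in the gas phase. It also carries a 29.4 kcal/mol barrier above the complex of the two partners, in free energy (low modes after Grimme, 1 atm) at ωB97M-V/def2-TZVP//B3LYP-D3(BJ)/def2-SVP in the gas phase.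

The path leads on to the product ring. The path has a reaction energy that comes to -41.4 kcal/mol between the minima at the two ends of the path, in electronic energy at ωB97M-V/def2-TZVP//B3LYP-D3(BJ)/def2-SVP in the gas phase. The geometry calculation has a reaction energy that comes to -35.2 kcal/mol between the minima at the two ends of the path, in electronic energy at B3LYP-D3(BJ)/def2-SVP in the gas phase. The step has a reaction energy that comes to -49.8 kcal/mol between the separate, relaxed molecules of the two sides, in electronic energy at ωB97M-V/def2-TZVP//B3LYP-D3(BJ)/def2-SVP in the gas phase. The blind forecast of -40.0 kcal/mol for the reaction energy in electronic energy between the separate, relaxed molecules of the two sides at ωB97M-V/def2-TZVP//B3LYP-D3(BJ)/def2-SVP in the gas phase proved 9.8 kcal/mol too high.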